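`C[C:4](C)=[C:2]=O.CC[C:6]#[C:5]C`

Two methyl groups sit on C4 of the ketene `C[C:4](C)=[C:2]=O`, and C4 carries no hydrogen. Its neighbour C2 bears one further atom, the oxygen, to which it is double-bonded, so C2 stands between two double bonds. The alkyne `CC[C:6]#[C:5]C` is internal: a methyl group sits on C5 and an ethyl group on C6, and neither end of the triple bond bears a hydrogen. Each of the four reacting atoms is a carbon with no hydrogen on it. The whole reaction as drawn is `C[C:4](C)=[C:2]=O.CC[C:6]#[C:5]C>>CC[C:6]1=[C:5](C)[C:2](=O)[C:4]1(C)C`. The step drawn here, read from left to right, is a [2+2] cycloaddition of a ketene with an alkyne to a cyclobutenone.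

Two bonds form in this step, and each joins a ketene carbon to an alkyne carbon. C4-C6 forms between the carbon with the two methyl groups and the carbon with the ethyl group. C2-C5 forms between the carbon with the oxygen and the carbon with the methyl group. C4-C2, a double bond in the ketene, drops to a single bond. C5-C6, a triple bond in the alkyne, is a double bond in the product. The carbon-oxygen double bond at C2 is drawn on both sides of the reaction, and every atom of the two reactants is found in the product. In the product `CC[C:6]1=[C:5](C)[C:2](=O)[C:4]1(C)C` a ring of four carbon atoms is new, running through C2, C4, C6 and C5. C2 is a ring carbonyl carbon between C4 and C5, C4 is a saturated ring carbon with its two methyl groups, and C5 and C6 carry their methyl and ethyl groups on the ring double bond.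

Geometries from B3LYP-D3(BJ)/def2-SVP; on them electronic energies in the gas phase, barriers from the separated molecules. +2.9 kcal/mol: by so much this step's barrier moves from B3LYP-D3(BJ)/def2-SVP, 16.9 kcal/mol, to B3LYP-D3(BJ)/def2-TZVP, 19.8 kcal/mol. Of its class 51 steps are computed alike: for them that move has a median of +2.9 kcal/mol, and eight of ten lie between +2.2 kcal/mol and +3.8 kcal/mol: this step lies inside that span. For a next step of this class computed alike: add the class's median to the barrier at B3LYP-D3(BJ)/def2-SVP and allow for 0.9 kcal/mol: in eight of ten or more of these steps the sum lay that near the barrier at B3LYP-D3(BJ)/def2-TZVP. On this step itself 16.9 kcal/mol with the median added gives 19.8 kcal/mol, 0.0 kcal/mol from the 19.8 kcal/mol at B3LYP-D3(BJ)/def2-TZVP: within that allowance; without the median added the miss is 2.9 kcal/mol; this step is one of the 51 steps counted.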